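The question: which bonds change, in what sequence and at what energy cost, in the step `C[O:2][CH:4](C)[CH:7](N)[CH2:9]N>>C[O:2][CH:7](N)[CH:4](C)[CH2:9]N`? In the reactant, C4 carries the methoxy oxygen O2 and a methyl group. C7 carries an amino group and is joined to C9, a methylene end with a second amino group. In the product, O2 sits on C7 beside the amino group, and C9 sits on C4 beside the methyl group. C4 and C7 stay joined, and O2 and C9 trade places across them. Two bonds form, C4-C9 and C7-O2, and two break, C7-C9 and C4-O2.

The forecaster reasoned that neither migrating group could leave as a free ion, and it expected a barrier above that of any single polar shift. It reasoned that lone pairs would let O2 bridge two carbons, and it expected C7-O2 to develop while C4-O2 was only loosening. The amino group on C7 should stabilise that carbon as C7-C9 stretches, and the forecaster thought it would make C7 the better acceptor for O2. It expected the shift of C9 onto C4 to come behind the oxygen bridge because the methyl group on C4 should give only modest stabilization. The path should then run through one saddle in two stages, an oxygen-bridging stage and a carbon-migrating stage. That saddle should stand at the middle of the path, with both groups in mid-transfer.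

Now the path itself. Energies are given in electronic energy at B3LYP-D3(BJ)/def2-SVP in the gas phase, unless something else is named, and a barrier is counted from the minimum at the reactant end of the path. Bond orders are Wiberg bond orders in the IAO basis. Take C4-O2 and C7-C9: 2% into the stretch of the path in which the bonds change, the electronic energy at B3LYP-D3(BJ)/def2-SVP in the gas phase stands at 32.2 kcal/mol above the minimum at the reactant end of the path; C4-C9 is 2.51 Å long (bond order 0.02), C7-O2 is 2.51 Å long (0.02), C7-C9 is 1.84 Å long (0.83), C4-O2 is 1.57 Å long (0.87).

Where does the transition state lie? The transition state comes at 41% of the stretch of the path in which the bonds change. On its place among the bond changes, the blind forecast that the transition state would be central holds: the four forming and breaking bonds have made 49% of their change in bond order at the transition state, on average: by that measure (under 40% early, over 60% late) it is central; where it lies on the way, in per cent of the stretch, is another measure.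

How high is that saddle? The calculation gives a barrier in electronic energy above the minimum at the reactant end of the path at ωB97M-V/def2-TZVP//B3LYP-D3(BJ)/def2-SVP in the gas phase that comes to 91.9 kcal/mol. The path's own profile has a barrier in electronic energy above the minimum at the reactant end of the path at B3LYP-D3(BJ)/def2-SVP in the gas phase that comes to 84.6 kcal/mol. The blind forecast of 58.0 kcal/mol for the barrier in electronic energy above the minimum at the reactant end of the path at B3LYP-D3(BJ)/def2-SVP in the gas phase lies 26.6 kcal/mol under the calculated value.

Do the bonds change together or one after the other? Along the path C7-O2 lags behind C7-C9, and along the path C7-O2 lags behind C4-O2. C7-C9 reaches half of its change at 28% of the stretch of the path in which the bonds change, and C4-O2 reaches half of its change at 29% of that stretch. C4-C9 reaches half of its change at 48% of that stretch, and C7-O2 reaches half of its change at 71% of that stretch. The forecast that C7-O2 would develop while C4-O2 was only loosening does not hold. For C7-O2 and C4-C9, the blind forecast that C7-O2 would change before C4-C9 along the path does not hold: along the path C7-O2 lags behind C4-C9. The forecast that the path would run in two stages does not hold: the path runs in one stage.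

Next look at C4-C9 and C7-O2: 50% into the stretch of the path in which the bonds change, the electronic energy at B3LYP-D3(BJ)/def2-SVP in the gas phase stands at 80.4 kcal/mol above the minimum at the reactant end of the path; C4-C9 is 2.04 Å long (bond order 0.54), C7-O2 is 2.34 Å long (0.20), C7-C9 is 2.34 Å long (0.13), C4-O2 is 2.24 Å long (0.09). At 50% of that stretch the path is not yet at its end: the energy there lies 85.6 kcal/mol above the minimum at the product end of the path. The step has a reaction energy of -5.2 kcal/mol in electronic energy between the minima at the two ends of the path at B3LYP-D3(BJ)/def2-SVP in the gas phase.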